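In `c1(Cc2nc[n:9]cc2[C@H](O)C2CCN(CC2)S(=O)(C)=O)ccccc1.C[CH2:6][Br:8]>>c1nc(Cc2ccccc2)c(c[n+:9]1[CH2:6]C)[C@@H](C1CCN(CC1)S(=O)(C)=O)O.[Br-:8]`, N9 is a ring nitrogen of a six-membered ring that holds a second ring nitrogen, and C6 is a methylene carbon bearing a methyl group and Br8. The same ring carries a benzyl group and a carbon with a hydroxyl group. That carbon is also bonded to a second six-membered ring, whose nitrogen bears a methylsulfonyl group.

Which bonds change? N9-C6 forms and C6-Br8 breaks. The product side shows N9 with a positive formal charge, beside a bromide ion.

In kind, the step is a displacement of halide from an alkyl halide by a pyridine-type nitrogen.

What should this cost? The forecaster reasoned that two neutral molecules give a separated ion pair, so this charge separation should raise the barrier. It expected N9 to be a weak nucleophile because the second ring nitrogen would withdraw electron density. It thought the methyl group on C6 would add some hindrance. The forecaster argued that the large substrate could stabilise the positive charge and that the hydroxyl group could turn toward the departing bromide to help. It pictured a well stretched carbon-bromine bond and a fairly short new nitrogen-carbon bond at the saddle point.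

What do the two bonds look like? The reactant has C6-Br8 of length 1.96 Å at the reactant end of the path, and the product has N9-C6 of length 1.48 Å at the end of the path. The optimised transition state shows 1.94 Å for N9-C6 and 2.56 Å for C6-Br8 at the saddle. The forecast of 2.00 Å for N9-C6 came out 0.06 Å too long. For the bond to bromine, the forecast of 2.50 Å for C6-Br8 proved 0.06 Å too short. Across the three reacting atoms, the same structure has N9-C6-Br8 at 163° at the transition state.

How much bonding does each of the two bonds carry in that structure? Bond orders (Wiberg) and charges were taken from GFN2-xTB. The saddle point carries a bond order of 0.36 for N9-C6 at the saddle beside a bond order of 0.50 for C6-Br8.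

Which partner gives electrons? The substrate has given up charge at the saddle point, and the bromoethane has taken up charge at the transition state.

How high does the barrier lie? Gas-phase electronic energy is meant, measured from the isolated molecules, unless said otherwise. The neural network potential OrbMol v2 yielded the energies and coordinates. The calculation arrives at a barrier that comes to 28.1 kcal/mol. The blind guess of 24.0 kcal/mol for the barrier came out 4.1 kcal/mol too low. The barrier rests on one starting conformer. The potential mimics ωB97M-V/def2-TZVPD.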